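The reactant side is a ketenimine whose nitrogen is attached to a three-membered carbon ring that also carries a methyl group: `C=[C:6]=[N:7][CH:4]1C[CH:8]1C>>C=[C:6]1[N:7]2[CH:4]1C[CH:8]2C`. On the product side the nitrogen is shared by two fused rings, and a methylene group remains outside them. As drawn, C4-C6 forms, C8-N7 forms and C4-C8 breaks; the reacting atoms make up a ring of four atoms at the transition state.

The Wiberg bond orders (IAO basis, at B3LYP-D3(BJ)/def2-SVP) of the bonds that change, each at the reactant end of the path, at the transition state and at the product end: C4-C6 0.01, 0.89, 1.00; C8-N7 0.01, 0.24, 0.93; C4-C8 0.93, 0.46, 0.01; N7-C6 2.05, 1.38, 1.04. C4-C6 joins the ring carbon that holds the nitrogen to the central carbon of the cumulated unit, whereas C8-N7 joins the methyl-bearing ring carbon to the nitrogen; among the bonds that form or break the one furthest along at the transition state is C4-C6, which forms, at 89% of its change in bond order; the one least far along is C8-N7, which forms, at 26%. The synchronicity at the transition state is 0.69: it is counted only over the bonds that form or break (C4-C6, C8-N7 and C4-C8), not over those that only change their order, and 1 would mean that all of them have gone through the same share of their change in bond order.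

Again reactant end, transition state, product end of the path: the labelled atoms' IAO charges, at B3LYP-D3(BJ)/def2-SVP, in e: C4 -0.03, -0.02, -0.04; C8 -0.10, 0.06, 0.02; N7 -0.22, -0.39, -0.30; C6 0.19, 0.12, 0.10. N7 is the nitrogen of the cumulated unit, attached to the three-membered ring in the reactant and placed at the ring fusion in the product, and the largest shift toward negative charge among the labelled atoms on the way to the transition state is N7's: 0.17 e. C8 is the ring carbon that bears the methyl group, the atom that exchanges its ring bond to C4 for a bond to nitrogen, and the largest shift toward positive charge among the labelled atoms on the way to the transition state is C8's: 0.16 e. Reactant end of the path, transition state, product end: in that order, the sum of the Wiberg orders of the changing bonds that end at one atom: N7 (C8-N7 and N7-C6): 2.06, 1.62, 1.97, the transition state's the lowest of the three; C8 (C8-N7 and C4-C8): 0.94, 0.70, 0.94, the transition state's the lowest of the three.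

For this rearrangement of the ring around C4 and C8 the calculation gives a barrier in electronic energy above the minimum at the reactant end of the path at ωB97M-V/def2-TZVP//B3LYP-D3(BJ)/def2-SVP in the gas phase that comes to 65.2 kcal/mol.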